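The bonds to be made in `C[CH:1]=[N+:6]=[N-:4].CCN(C)[C:2]#[N:8]>>CCN(C)[C:2]1=[N:8][N:4]=[N:6][C@H:1]1C` are C1-C2 and N4-N8, and the drawing shows no bond that breaks outright. The step drawn here, read from left to right, is a 1,3-dipolar cycloaddition of a diazo compound to a nitrile. The diazo partner is diazoethane. Its carbon C1 bears a methyl group and one hydrogen and is drawn doubly bonded to N6, which carries the formal positive charge; N6 is in turn doubly bonded to the terminal N4, which carries the formal negative charge. In the nitrile partner, the cyano group consists of C2 triply bonded to N8. The other substituent on C2 is an amino nitrogen, and this nitrogen bears an ethyl and a methyl group, so that no hydrogen stands on it. N8 is the end of the chain and bears nothing else. The new bonds link the two ends of the diazo unit to the two atoms of the cyano group: carbon C1 to carbon C2, and terminal nitrogen N4 to nitrogen N8. At the saddle point C1, C2, N8, N4 and N6 form a ring of five atoms. C1-N6 drops to a single bond and C2-N8 drops to a double bond. Between N4 and N6 a double bond is drawn on both sides of the arrow. The product holds a new five-membered ring with three nitrogen atoms in a row, and neither formal charge remains in it. C1 is now a stereocentre bearing its methyl group and its hydrogen, and C2 keeps the amino nitrogen with its ethyl and methyl groups. Both barriers are electronic energies in the gas phase, counted from the separated molecules, on geometries from B3LYP-D3(BJ)/def2-SVP. This step's barrier is 23.3 kcal/mol at B3LYP/def2-SVP and 16.4 kcal/mol at B3LYP-D3(BJ)/def2-SVP: it moves by -6.9 kcal/mol. The 47 steps of its class computed alike show -6.6 kcal/mol in the median for that change, eight of ten between -8.7 kcal/mol and -5.2 kcal/mol: this step lies inside that span. Add the class's median to a barrier at B3LYP/def2-SVP: in eight of ten or more of these steps the sum lay within 2.1 kcal/mol of the barrier at B3LYP-D3(BJ)/def2-SVP; on a next step of the class allow for as much. For this step too the sum came within the allowance: 16.7 kcal/mol, 0.3 kcal/mol from its barrier at B3LYP-D3(BJ)/def2-SVP; without the median added the miss is 6.9 kcal/mol; this step is itself among the 47 steps counted.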